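On seeing the structures, the forecaster thought of a fragmentation in which several bonds would give way at once. The reactant `[H]/N=[C:8](/C)[CH2:5][NH:4][CH2:2][OH:1]` carries a hydroxymethyl group on its amine nitrogen N4, and the same nitrogen is joined through the methylene carbon C5 to the imine carbon C8. As drawn, the reaction `[H]/N=[C:8](/C)[CH2:5][NH:4][CH2:2][OH:1]>>[NH+:4]([CH2-:2])=[CH2:5].[H]/N=[C:8](/C)[OH:1]` moves the hydroxyl oxygen O1 from C2 to C8 and releases two fragments, `C=[NH+][CH2-]` and `[H]/N=C(/C)O`.

The forecaster reasoned that the lone pair on N4 would push the oxygen off C2. It reasoned that C8 would accept that oxygen while the electrons of the bond to C5 would be drawn toward the nitrogen-bearing fragment. The forecaster judged both products to be costly, since one would carry separated formal charges with no substituent to stabilise them and the other was thought to be the less stable tautomer of an amide. From this the forecaster concluded that the step should run strongly against the energy gradient. A transition state lying late on the path was therefore expected, with the departing carbon-oxygen contact stretched and the arriving one already fairly short. The forecaster argued that the oxygen would have to swing across a cyclic array while that array was being opened, and it reasoned that the barrier should be very high because little else would stabilise the system.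

The calculated geometry can be taken bond by bond, beginning with the oxygen's new attachment. The optimised saddle point has a C8-O1 distance of 1.61 Å at the transition state, to be set beside a C8-O1 distance of 1.34 Å at the product end of the path. On this contact, the blind forecast of 1.85 Å for C8-O1 at the transition state was 0.24 Å too long.

The bond that the oxygen leaves comes next. It starts from a C2-O1 distance of 1.42 Å at the reactant end of the path, and the saddle point shows a C2-O1 distance of 2.36 Å at the transition state. The forecast of 2.05 Å for C2-O1 was 0.31 Å too short.

The carbon-carbon bond completes the set of distances. Its values are a C5-C8 distance of 1.54 Å at the reactant end of the path and a C5-C8 distance of 1.62 Å at the transition state.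

Distances alone leave open how far each bond has changed electronically, and for this a convention is needed: bond orders are Wiberg bond orders in the IAO basis and charges are IAO charges, at B3LYP-D3(BJ)/def2-SVP. By that measure, C2-O1 has covered 80% of the way to its product bond order at the transition state, and C8-O1 has covered 60% of the way to its product bond order. For the third bond, C5-C8 has covered 16% of the way to its product bond order. The sequence is stated directly in the calculation: along the path C2-O1 changes before C5-C8, and along the path C5-C8 lags behind C8-O1. Over the whole set, the three forming and breaking bonds have made 52% of their change in bond order on average at the transition state. Regarding the place of the saddle point on the path, the blind forecast that the transition state would be late does not hold: this is a central transition state.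

The charges on the atoms between which the oxygen travels can be followed in the same scheme. The oxygen itself carries a charge of -0.55 e on O1 at the reactant end of the path and a charge of -0.61 e on O1 at the transition state. The receiving carbon has a charge of 0.19 e on C8 at the reactant end of the path and a charge of 0.30 e on C8 at the transition state.

What remains is the energy, and its convention is given once: barriers are counted from the minimum at the reactant end of the path; unless something else is named they are given in electronic energy, in the gas phase, at ωB97M-V/def2-TZVP//B3LYP-D3(BJ)/def2-SVP. Between the two ends, the calculation finds a reaction energy in electronic energy between the minima at the two ends of the path at ωB97M-V/def2-TZVP//B3LYP-D3(BJ)/def2-SVP in the gas phase that comes to 37.1 kcal/mol. The climb to the saddle point comes out as a 67.7 kcal/mol barrier in electronic energy above the minimum at the reactant end of the path at ωB97M-V/def2-TZVP//B3LYP-D3(BJ)/def2-SVP in the gas phase. Against that figure, the blind forecast of 58.0 kcal/mol for the barrier in electronic energy above the minimum at the reactant end of the path at ωB97M-V/def2-TZVP//B3LYP-D3(BJ)/def2-SVP in the gas phase was 9.7 kcal/mol too low.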